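The question is which bonds change in the one-molecule rearrangement `C[O:9][C:1](C)(C)[C@@H:6](N)[CH2:3]N>>C[O:9][C@@H:6](N)[C:1](C)(C)[CH2:3]N`, and what barrier the step carries. C1-C3 and C6-O9 have to be made, and C6-C3 and C1-O9 have to be broken. In this step, as in every member of its class, a carbon-carbon bond forms, a carbon-oxygen bond forms, a carbon-carbon bond breaks and a carbon-oxygen bond breaks; the members are steps that start from one molecule, all from two public data sets and recomputed here. In the steps of one class the same bonds change and the same ones share an atom; the members have at most 10 non-hydrogen atoms. The reactant is an open-chain molecule that is both a diamine and a methyl ether, and it carries no formal charge. C1 is a quaternary carbon: it bears two methyl groups and the methoxy oxygen O9, and it is bonded to C6. O9 carries a methyl group besides its bond to C1. C6 is a stereocentre carrying one hydrogen, a primary amino group, C1 and the methylene carbon C3. C3 bears the second primary amino group. At the saddle point the reacting atoms C1, O9, C6 and C3 form a ring of four atoms. In the product, the new C6-O9 bond places the methoxy group on C6, which now bears O9, an amino group, one hydrogen and C1, with oxygen and nitrogen on one carbon. The new C1-C3 bond gives C1 an aminomethyl group beside its two methyl groups and C6, and C1 is now bonded to four carbons. The two barriers are taken from the minimum at the reactant end of the path; one level serves throughout, B3LYP-D3(BJ)/def2-SVP in the gas phase, for geometries and harmonic frequencies too; in this class one molecule passes through the saddle point. No vibration is ever at rest; what all of them keep at absolute zero is the zero-point energy, and its change enters the barrier. A correction of -5.4 kcal/mol leads from this step's barrier of 79.5 kcal/mol in electronic energy to 74.1 kcal/mol with zero-point energy. 92 of this class's steps give a median correction of -4.3 kcal/mol; their middle four fifths span -5.2 kcal/mol to -3.1 kcal/mol; the step told here lies under that range. The rule to carry over: electronic barrier less 4.3 kcal/mol gives the barrier with zero-point energy, within 1.2 kcal/mol for at least four in five counted steps. Here: 79.5 kcal/mol less 4.3 kcal/mol leaves 75.2 kcal/mol, against 74.1 kcal/mol computed: 1.1 kcal/mol apart, inside the margin; the margin is the longer of that range's two sides from the median, so a step beyond the end nearer the median can still lie inside it. This step's electronic barrier is better taken from ωB97M-V/def2-TZVP, which on the same geometries gives 88.0 kcal/mol.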